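The ring in which the bonds change at the saddle point of `[N-:3]=[N+:4]=[O:6].C[Si](C)(C)/[CH:9]=[CH:2]/C>>C[Si](C)(C)[C@H:9]1[N:3]=[N:4][O:6][C@@H:2]1C` has five atoms: N3, N4, O6, C2 and C9. On the left, N3, N4 and O6 form a chain of three atoms with N3 and O6 at its ends; N3 bears the formal negative charge and N4 the formal positive one. The alkene carries the trimethylsilyl group on C9 and a methyl group on C2. Two bonds form, O6-C2 and N3-C9, so each end of the chain is joined to one alkene carbon. C2-C9 drops to a single bond, and O6-N4 drops to a single bond. The step drawn here, read from left to right, is a 1,3-dipolar cycloaddition of nitrous oxide to an alkene.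

The saddle point and the minima on both sides were optimised at B3LYP-D3(BJ)/def2-SVP, the geometry's own level; every other level named here is a single point on those same structures. What does each of these levels do to the barrier of this step? How high is the barrier at each of them, and what becomes of the reaction energy? What follows is electronic energy at B3LYP-D3(BJ)/def2-SVP in the gas phase, with each barrier counted from the separated molecules, wherever nothing else is named.

The first question goes to the dispersion term: at B3LYP-D3(BJ)/def2-SVP, in electronic energy, the D3(BJ) dispersion term lowers the barrier, counted from the separated molecules, by 6.5 kcal/mol. Next comes a level with another functional and another basis set: set against B3LYP-D3(BJ)/def2-SVP, M06-2X/6-311+G(d,p)//B3LYP-D3(BJ)/def2-SVP raises the barrier, counted from the separated molecules, by 4.8 kcal/mol; both barriers are in electronic energy in the gas phase. Then the basis set is exchanged: set against B3LYP-D3(BJ)/def2-SVP, M06-2X/6-31G(d)//B3LYP-D3(BJ)/def2-SVP raises the barrier, counted from the separated molecules, by 3.4 kcal/mol; both barriers are in electronic energy in the gas phase. Two further levels remain. For the first of them, set against B3LYP-D3(BJ)/def2-SVP, PBE0-D3(BJ)/def2-TZVP//B3LYP-D3(BJ)/def2-SVP raises the barrier, counted from the separated molecules, by 3.4 kcal/mol; both barriers are in electronic energy in the gas phase. For the second, set against B3LYP-D3(BJ)/def2-SVP, ωB97X-D/6-311+G(d,p)//B3LYP-D3(BJ)/def2-SVP raises the barrier, counted from the separated molecules, by 5.3 kcal/mol; both barriers are in electronic energy in the gas phase.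

As for the barriers themselves, with the saddle point and the minima on both sides kept as optimised at B3LYP-D3(BJ)/def2-SVP, the barrier in electronic energy above the separated molecules in the gas phase comes to 20.6 kcal/mol at B3LYP-D3(BJ)/def2-SVP, 27.1 kcal/mol at B3LYP/def2-SVP, 25.4 kcal/mol at M06-2X/6-311+G(d,p), 24.0 kcal/mol at M06-2X/6-31G(d), 24.0 kcal/mol at PBE0-D3(BJ)/def2-TZVP and 25.9 kcal/mol at ωB97X-D/6-311+G(d,p).

Now the product, with its two new bonds, is set against the separate reactants. How far from zero does that energy difference stand at each level? The step has a reaction energy of -9.8 kcal/mol at B3LYP-D3(BJ)/def2-SVP in the gas phase, in electronic energy, between the separate, relaxed molecules of the two sides, and the same structures give a reaction energy of -3.9 kcal/mol at B3LYP/def2-SVP//B3LYP-D3(BJ)/def2-SVP in the gas phase, in electronic energy, between the separate, relaxed molecules of the two sides. Single points on these structures then give a reaction energy of -15.7 kcal/mol at M06-2X/6-311+G(d,p)//B3LYP-D3(BJ)/def2-SVP in the gas phase, in electronic energy, between the separate, relaxed molecules of the two sides and a reaction energy of -19.4 kcal/mol at M06-2X/6-31G(d)//B3LYP-D3(BJ)/def2-SVP in the gas phase, in electronic energy, between the separate, relaxed molecules of the two sides. The remaining two levels give a reaction energy of -12.2 kcal/mol at PBE0-D3(BJ)/def2-TZVP//B3LYP-D3(BJ)/def2-SVP in the gas phase, in electronic energy, between the separate, relaxed molecules of the two sides and a reaction energy of -12.7 kcal/mol at ωB97X-D/6-311+G(d,p)//B3LYP-D3(BJ)/def2-SVP in the gas phase, in electronic energy, between the separate, relaxed molecules of the two sides.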